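`O=C(c1ccccc1)O[C@@H:4]([CH:3]1[CH2:1][CH2:7][CH2:2][CH2:6][CH2:5]1)C(C(c1ccc(cc1)OC)=O)=C`

A: Take the ring of carbons C3-C1-C7-C2-C6-C5, the part that moves in this molecule, with start and end drawn alike: `O=C(c1ccccc1)O[C@@H:4]([CH:3]1[CH2:1][CH2:7][CH2:2][CH2:6][CH2:5]1)C(C(c1ccc(cc1)OC)=O)=C`.
B: Its only branch sits at C3, where C4 hangs on. C4 carries the oxygen of a benzoate ester and an alkene carbon, and that alkene carbon holds a terminal methylene and a ketone leading to a methoxy-bearing phenyl ring.
A: No bond forms or breaks: this is a cyclohexane ring moving out of its chair. The remaining ring carbons are bare methylene groups, and the ester and ketone stay outside the ring, on the side chain.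
B: Both geometries and energies were produced by OrbMol v2 (a neural network potential). The drawing leaves two things open: where does C4 stand on C3, and what shape does the ring reach?
A: In the chair, C4 on C3 is equatorial. From the chair the ring goes over to a boat-like form.
B: How deep is the ring folded at each point?
A: The total pucker of the ring goes from 0.57 Å in the chair to 0.58 Å at the transition state and to 0.72 Å in the boat-like form.
B: The potential was trained to match ωB97M-V with def2-TZVPD. What does the passage cost?
A: Values are gas-phase electronic energy, counted from the starting form.
B: The ring crosses a saddle point 10.3 kcal/mol above the start.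
A: One starting conformer lies behind the barrier.
B: And where does the ring come to rest?
A: The end lies 7.1 kcal/mol above the start. That leaves a barrier of 3.2 kcal/mol for the way back.
B: The step ends short of the opposite chair, which was left out.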